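On the left of `COC[C:5](=[O:7])/[CH:8]=[C:9](/C)[O:2][C:6](C)=O>>COC/[C:5]([O:7][C:6](C)=O)=[CH:8]/[C:9](C)=[O:2]`, C5 carries a methoxymethyl group and the carbonyl oxygen O7, and C9 carries a methyl group and the oxygen O2. C8 stands between them with its one hydrogen, and O2 carries an acetyl group whose carbonyl carbon is C6. On the right, that acetyl group sits on O7, and O2 is a ketone oxygen on C9. So O7-C6 forms and O2-C6 breaks. C5-C8 rises to a double bond, C9-O2 rises to a double bond, O7-C5 drops to a single bond and C8-C9 drops to a single bond. The step drawn here, read from left to right, is a 1,5-shift of an acyl group between the two oxygens of an enol ester of a 1,3-dicarbonyl compound.

From these structures one would expect O7 to attack C6, and C6 should take on tetrahedral character with both oxygens attached. The forecaster reasoned that electron density would have to build at C6 before O2 could leave. It expected O7-C6 to change before O2-C6 along the path. The forecaster thought the two changes would stay coupled enough to give a single transition state with no intermediate on the way. The forecaster judged the substituents at the two ends to be nearly balanced, so it expected a transition state midway between the two ends of the path. The forecaster reasoned that the conjugated bridge through C5, C8 and C9 would spread charge and make the shift easy.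

Now the path itself, and with it the energies. Unless something else is named, an energy here is an electronic energy at B3LYP-D3(BJ)/def2-SVP in the gas phase, and a barrier is counted from the minimum at the reactant end of the path. Bond orders are Wiberg bond orders in the IAO basis. At C6, with its two oxygens O7 and O2 in view, 1% into the stretch of the path in which the bonds change, the electronic energy at B3LYP-D3(BJ)/def2-SVP in the gas phase stands at 2.0 kcal/mol above the minimum at the reactant end of the path; O7-C6 is 2.42 Å long (bond order 0.05), O2-C6 is 1.41 Å long (0.91).

Where does the transition state lie? The transition state comes at 52% of the stretch of the path in which the bonds change. At that point the calculation gives a barrier in electronic energy above the minimum at the reactant end of the path at B3LYP-D3(BJ)/def2-SVP in the gas phase that comes to 13.2 kcal/mol. Beside it stands a barrier in electronic energy above the minimum at the reactant end of the path at ωB97M-V/def2-TZVP//B3LYP-D3(BJ)/def2-SVP in the gas phase that comes to 15.0 kcal/mol. As for the height of the climb, the blind forecast of 24.0 kcal/mol for the barrier in electronic energy above the minimum at the reactant end of the path at B3LYP-D3(BJ)/def2-SVP in the gas phase lies 10.8 kcal/mol over the calculated value. The blind forecast that the transition state would be central holds: judged by how far the bond changes have come, the transition state is central.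

For the two bonds at C6, O7-C6 is half changed at 53% of the stretch of the path in which the bonds change, and O2-C6 is half changed at 50% of that stretch. The sequence at C6: the blind forecast that O7-C6 would change before O2-C6 along the path stays open: the calculation does not settle it. The forecast that the path would run in one stage holds: along the path the bonds change in one stage.

Then look again at O7-C6 and O2-C6: 75% into the stretch of the path in which the bonds change, the electronic energy at B3LYP-D3(BJ)/def2-SVP in the gas phase stands at 7.2 kcal/mol above the minimum at the reactant end of the path; O7-C6 is 1.47 Å long (bond order 0.82), O2-C6 is 2.11 Å long (0.14). At 75% of that stretch the path is not yet at its end: the energy there lies 6.1 kcal/mol above the minimum at the product end of the path. The calculation gives a 1.1 kcal/mol reaction energy in electronic energy between the minima at the two ends of the path at B3LYP-D3(BJ)/def2-SVP in the gas phase.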